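The forecaster thought of charge as soon as it saw the structures. The reaction in front of it is this: `O(C)c1nc(c(n[c:2]1[Cl:1])C(N=C(N)N)=O)N.[NH2:9]CCC>>Nc1c(C(N=C(N)N)=O)n[c:2](c(OC)n1)[NH2+:9]CCC.[Cl-:1]`. The step is an attack by a neutral amine on a chlorine-bearing heteroaryl carbon. The substrate is built on a six-membered ring with two ring nitrogens. Around that ring stand a methoxy group, an amino group, an acylguanidine group and a chlorine. Between the drawn sides, the bond C2-N9 forms and the bond C2-Cl1 breaks. Two neutral molecules stand on the left, and a cation and a chloride anion stand on the right.

The forecaster reasoned that this separation of charge in the gas phase would be costly. It expected that cost to set the height of the barrier, even with a ring that it judged electron-poor. It reasoned that the ring nitrogens should help at C2. The amino and methoxy groups were thought to work against that help, and the acylguanidine group was thought to add only a little. The forecaster assumed a single transition state and no stable adduct. An amine hydrogen might lean toward the departing chloride, and that electrostatic contact should pay back part of the cost. The forecaster judged the transition state fairly late because the charges would have to develop substantially. It expected C2-N9 to be well formed there, and C2-Cl1 should be clearly stretched.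

Now for the height of the step. The measure is gas-phase electronic energy, from the isolated molecules. The origin of structures and energies is a neural network potential named OrbMol v2. For this step the computation gives a barrier that comes to 27.7 kcal/mol. The blind forecast of 38.0 kcal/mol for the barrier was 10.3 kcal/mol too high. A single initial conformer lies behind the barrier.

Next comes the structure of the saddle point itself. GFN2-xTB supplied the Wiberg bond orders and the charges. Turning to charge, the propylamine has given up electron density at the saddle point, and the substrate has taken up electron density at the saddle point. The same structure carries a C2-N9 bond order of 0.47 in the transition structure, a C2-Cl1 bond order of 0.69 and an N9-H9 bond order of 0.93.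

Now the lengths of the new bond. In the product the computation returns C2-N9 measuring 1.46 Å at the path's product end, and the saddle point shows C2-N9 of length 1.82 Å in the transition state. The forecast of 1.62 Å for C2-N9 proved 0.20 Å too short. The bond to chlorine is the other length to read. The reactant has C2-Cl1 measuring 1.74 Å at the path's reactant end, and the transition state shows C2-Cl1 of length 1.97 Å in the transition structure. The forecast of 2.28 Å for C2-Cl1 ended up 0.31 Å too long. The potential imitates ωB97M-V in def2-TZVPD. To agree with DFT on similar steps, the energy of the saddle point was lowered by three tenths of a kcal/mol.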